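The forecaster saw only the structures, the bonds that change, the level of theory and the medium, and no number of the calculation. The reaction as drawn is `CC[C@@H:4](C=O)[CH2:9][O:8][CH:7]=[O:5]>>CC[C:4](C=O)=[CH2:9].[O:8]=[CH:7][OH:5]`. The step drawn here, read from left to right, is an ester pyrolysis (syn elimination of an acid from a carboxylic or carbonic ester). C4 carries H4, an ethyl group, the aldehyde group and the methylene carbon C9, and C9 is bonded to O8 of the ester group. O8 is joined to C7, and C7 bears the carbonyl oxygen O5. H4-O5 forms, while H4-C4 and C9-O8 break. C4-C9 rises to a double bond on the product side, next to the aldehyde group, while O8-C7 rises to a double bond and C7-O5 drops to a single bond.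

The forecaster pictured O5 swinging toward H4 through a cyclic arrangement of six atoms. It reasoned that the aldehyde group on C4 would make H4 acidic and would stabilise negative character on C4. H4-C4 should then be advanced at the saddle point, and C9-O8 should be less stretched than in a plain alkyl ester. The forecaster argued that conjugation of the new double bond with the aldehyde group would lower the energy of the transition state. It judged that ester eliminations lacking such help would need high barriers, and that this one should come out lower. The forecaster concluded with a figure for the barrier and with a stretched length for each of H4-C4 and C9-O8. It expected the transition state to be central.

Unless the sentence names something else, read every energy as free energy (harmonic, 1 atm) at ωB97M-V/def2-TZVP on geometries from B3LYP-D3(BJ)/def2-SVP in the gas phase and every barrier as measured from the minimum at the reactant end of the path. The overall balance of the step is a 6.1 kcal/mol reaction energy between the minima at the two ends of the path, in free energy (harmonic, 1 atm) at ωB97M-V/def2-TZVP//B3LYP-D3(BJ)/def2-SVP in the gas phase. The step itself carries a barrier that comes to 40.9 kcal/mol above the minimum at the reactant end of the path, in free energy (harmonic, 1 atm) at ωB97M-V/def2-TZVP//B3LYP-D3(BJ)/def2-SVP in the gas phase. The blind forecast of 38.0 kcal/mol for the barrier in free energy (harmonic, 1 atm) above the minimum at the reactant end of the path at ωB97M-V/def2-TZVP//B3LYP-D3(BJ)/def2-SVP in the gas phase was 2.9 kcal/mol too low.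

The geometry comes next, beginning with the hydrogen on C4. The optimised structures have H4-C4 at 1.11 Å at the reactant end of the path and H4-C4 at 1.48 Å at the transition state. The forecast of 1.38 Å for H4-C4 was 0.10 Å too short, which counts as a hit. The carbon-oxygen bond on the other side of the ring appears in the calculation as C9-O8 at 1.44 Å at the reactant end of the path and C9-O8 at 1.78 Å at the transition state. The forecast of 1.95 Å for C9-O8 was 0.17 Å too long. On the oxygen side of the transfer, the structures show H4-O5 at 1.16 Å and H4-O5 at 0.98 Å at the product end of the path. The ring of six reacting atoms has an angle H4-C4-C9-O8 of -7° at the transition state. The transition state is s-cis: the non-reacting carbonyl group on C4 has its oxygen on the same side of its bond to C4 as the forming double bond C4-C9.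

Charges are IAO charges and bond orders are Wiberg bond orders in the IAO basis, at B3LYP-D3(BJ)/def2-SVP. The migrating atom carries a charge of 0.16 e on H4 at the reactant end of the path and a charge of 0.31 e on H4 at the transition state, and its receiving oxygen carries a charge of -0.44 e on O5 at the reactant end of the path and a charge of -0.41 e on O5 at the transition state. The new bond to hydrogen shows an H4-O5 bond order of 0.50. For the two breaking bonds, the bond order of H4-C4 at the transition state, 0.31, is smaller than that of C9-O8, 0.53. Elsewhere in the ring the structure shows a C4-C9 bond order of 1.22 at the transition state, an O8-C7 bond order of 1.48 and a C7-O5 bond order of 1.43.

How far has each bond come? Along the path the bonds change in one stage, and along the path H4-C4 and H4-O5 change together. H4-C4 has covered 67% of the way to its product bond order at the transition state, and H4-O5 has covered 62% of the way to its product bond order. C9-O8 has covered 42% of the way to its product bond order. The three forming and breaking bonds have made 57% of their change in bond order on average, with a synchronicity of 0.87 at the transition state. The blind forecast that the transition state would be central holds: the saddle point is central.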